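What barrier does the step `Clc1ccc([C:7]2=[CH:8][CH2:3]C[CH2:9]2)cc1>>Clc1ccc([C:7]2=[CH:9]C[CH:3]=[CH:8]2)cc1.[H][H]` face, and what does its transition state look like?

The forecaster thought of the cost at once: two strong carbon-hydrogen bonds would have to break, and only one extra pi bond and the new bond between the hydrogens would pay for them. As drawn, from left to right, this step is a loss of dihydrogen from a five-membered ring (a 1,4-elimination across the ring).

The structures show what has to happen. The ring of the reactant has five members. C7 carries the chlorophenyl group and a double bond to C8. C8 is bonded to C3 and C7 is bonded to C9, and one methylene carbon joins C3 to C9. H3 sits on C3 and H9 sits on C9. Each of these two carbons keeps one hydrogen of its own, and the methylene carbon between them takes part in none of the changes. H3-H9 forms, while H3-C3 and C9-H9 break. In the ring, C3-C8 rises to a double bond, C7-C9 rises to a double bond and C8-C7 drops to a single bond. The chlorophenyl group stays on C7, and dihydrogen leaves as a separate molecule.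

The forecaster reasoned that the electrons of the two breaking bonds and of the pi bond would shift round the ring in one cyclic movement. It expected a single transition state with both carbon-hydrogen bonds stretched about equally. The forecaster judged that the step should be endothermic overall. The forecaster concluded that such a step should have a late transition state that resembles the products. It expected H3-C3 and C9-H9 both to be long at that point. The chlorophenyl group should help a little, through conjugation with the growing diene. From this balance of bonds lost and gained the forecaster inferred a number for the barrier.

The calculation now takes these questions one at a time, energies to begin with. Unless something else is named, an energy here is a free energy (harmonic, 1 atm) at ωB97M-V/def2-TZVP on geometries from B3LYP-D3(BJ)/def2-SVP in the gas phase, and a barrier is counted from the reactant at its lowest located minimum. The balance of the whole step is the natural starting point, and the calculation gives a reaction energy in free energy (harmonic, 1 atm) between the separate, relaxed molecules of the two sides at ωB97M-V/def2-TZVP//B3LYP-D3(BJ)/def2-SVP in the gas phase that comes to 17.3 kcal/mol.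

The height of the climb comes next. The barrier in free energy (harmonic, 1 atm) above the reactant at its lowest located minimum in the gas phase, always with the saddle point and the minima on both sides as optimised at B3LYP-D3(BJ)/def2-SVP, comes to 56.5 kcal/mol at B3LYP-D3(BJ)/def2-SVP, 56.6 kcal/mol at B3LYP-D3(BJ)/def2-TZVP, 63.0 kcal/mol at M06-2X/6-31G(d), 62.0 kcal/mol at ωB97X-D/def2-SVP and 59.9 kcal/mol at ωB97M-V/def2-TZVP. The blind forecast of 60.0 kcal/mol for the barrier in free energy (harmonic, 1 atm) above the reactant at its lowest located minimum at ωB97M-V/def2-TZVP//B3LYP-D3(BJ)/def2-SVP in the gas phase lies 0.1 kcal/mol over the calculated value and counts as a hit.

The structure at the top of the climb is a saddle point, and its motion is the next thing to look at. The computed structure has a single imaginary frequency of 1371i cm-1. Of the stretching of the three forming and breaking bonds in the imaginary mode, H3-H9 makes up 39%; of the stretching of the three forming and breaking bonds in the imaginary mode, H3-C3 makes up 31%; of the stretching of the three forming and breaking bonds in the imaginary mode, C9-H9 makes up 30%.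

The geometry of the two breaking bonds is the next question. For the bond from C3 to its hydrogen, the optimised structures give an H3-C3 distance of 1.11 Å at the reactant end of the path and an H3-C3 distance of 1.59 Å at the transition state. The forecast of 1.50 Å for H3-C3 is 0.09 Å shorter than the calculated value and counts as a hit. The bond from C9 to its hydrogen comes with a C9-H9 distance of 1.11 Å at the reactant end of the path and a C9-H9 distance of 1.56 Å at the transition state. The forecast of 1.50 Å for C9-H9 is 0.06 Å shorter than the calculated value and counts as a hit. H3-C3 at the transition state, 1.59 Å, and C9-H9, 1.56 Å, are about the same. Between the two hydrogens, the calculation has an H3-H9 distance of 0.99 Å at the transition state and an H3-H9 distance of 0.76 Å at the product end of the path.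

Lengths alone leave open how far each bond has changed, so bond orders and charges are needed. By bond order is meant the Wiberg bond order in the IAO basis, by charge the IAO charge, at B3LYP-D3(BJ)/def2-SVP. The computed saddle point carries H3-C3 with a bond order of 0.38 at the transition state and C9-H9 with a bond order of 0.40, and the link between the hydrogens appears as H3-H9 with a bond order of 0.49. Around the ring stand C3-C8 with a bond order of 1.41, C7-C9 with a bond order of 1.34 and C8-C7 with a bond order of 1.42.

The departing atoms can be followed by their charges. For the hydrogen on C3, the calculation gives 0.12 e on H3 at the reactant end of the path and 0.01 e on H3 at the transition state. The carbon itself has -0.24 e on C3 at the reactant end of the path and -0.15 e on C3 at the transition state. On the opposite flank, the hydrogen has 0.12 e on H9 at the reactant end of the path and 0.01 e on H9 at the transition state. Its carbon has -0.24 e on C9 at the reactant end of the path and -0.16 e on C9 at the transition state.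

What remains is the position of the saddle point along the path. H3-C3 has made 59% of its change in bond order, and C9-H9 has made 58% of its change in bond order. H3-H9 has made 49% of its change in bond order. The three forming and breaking bonds have made 55% of their change in bond order on average. H3-C3 and C9-H9 are about equally far along at the transition state, and along the path H3-C3 and C9-H9 change together. Along the path the bonds change in one stage. The blind forecast that the transition state would be late does not hold: the transition state is central.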